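`C/[N:3]=[C:2](\C)[O:1][c:8]1ccc(C(=O)C(F)(F)F)cc1`

Bonds to settle: C8-N3 has to be made and C8-O1 has to be broken, in `C/[N:3]=[C:2](\C)[O:1][c:8]1ccc(C(=O)C(F)(F)F)cc1>>C[N:3]([C:2](C)=[O:1])[c:8]1ccc(C(=O)C(F)(F)F)cc1`. As drawn, from left to right, this step is a Chapman rearrangement.

Notes for later. The reactant is an aryl imidate, one molecule holding every reacting atom. O1 is the link: it has single bonds to C8 of the benzene ring and to C2. C2 also carries a methyl group and has a double bond to N3. N3 carries a methyl group of its own. C8 and N3 are connected in the reactant through O1 and C2, a path of three bonds. The ring is a six-membered carbon ring, and both ring neighbours of C8 bear hydrogen. Para to C8 stands a ketone whose carbonyl carbon bears a trifluoromethyl group. No atom on either side of the arrow carries a formal charge, and the two sides have the same atoms, so reactant and product are isomers.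

Four bonds change. C8-N3 forms. C8-O1 breaks. O1-C2 rises to a double bond. C2-N3 drops to a single bond. O1 and N3 stay attached to C2 on both sides of the arrow, and only the orders of those two bonds change. The ketone, the trifluoromethyl group, the two methyl groups and the remaining ring atoms have no bond among these four. New in the product: N3 is an amide nitrogen bearing the ring through C8, its methyl group and C2, and O1 is the carbonyl oxygen on C2.

B3LYP-D3(BJ)/def2-SVP, gas phase, for energies, geometries and harmonic frequencies alike; in this class one molecule passes through the saddle point, and both barriers count from the reactant at its lowest located minimum. Vibrations keep half a quantum each even at absolute zero: the zero-point energy; its change on the way to the saddle point goes into the barrier. This reaction's barrier: 34.4 kcal/mol in electronic energy, 33.2 kcal/mol with zero-point energy; the correction is -1.2 kcal/mol. 127 reactions of the class are counted: their median correction is -1.7 kcal/mol, and four of five run from -1.9 kcal/mol to -1.4 kcal/mol. What to try on a further reaction of the class: take off 1.7 kcal/mol, allow a margin of 0.3 kcal/mol; at least four cases in five stayed inside that. 34.4 kcal/mol less 1.7 kcal/mol leaves 32.7 kcal/mol; computed: 33.2 kcal/mol; the gap, 0.5 kcal/mol, lies outside the margin.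

How often such an estimate holds was counted on some computed cases of the class; for further cases it may hold less often.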